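`O=C1O[CH2:2][CH2:3][O:4]1`

Three bonds carry this step: C3-C2 breaks, C3-H3 breaks, and C2-H3 forms. The starting material is the five-membered cyclic carbonate `O=C1O[CH2:2][CH2:3][O:4]1`, in which C2 and C3 are the two neighbouring ring carbons, each held to the carbonyl carbon through an oxygen. The product is the open chain `O=C(O[CH3:2])[O+:4]=[CH-:3]`. Reading one drawing against the other, the ring opens at the bond joining its two carbons. H3 leaves C3 and ends up on C2, so C2 becomes the carbon of a methyl group on oxygen. C3 keeps one hydrogen and its link to O4, and it is drawn with a negative formal charge next to a positive one on O4. The atoms that trade partners are C2, C3 and H3, so the transition state is a ring of three atoms.

For somebody who handles this carbonate every day, a few questions come up. Where along the path does the top of the hill lie? How are the three bonds placed at that spot? How high is the hill? And where does the energy stand once H3 has arrived on C2?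

Two conventions are needed before any number. On the bonds, by bond order is meant the Wiberg bond order in the IAO basis. On the energies, unless something else is named, an energy here is an electronic energy at B3LYP-D3(BJ)/def2-SVP in the gas phase, and a barrier is counted from the minimum at the reactant end of the path.

Start with the location of the top. The calculation finds that the transition state comes at 47% of the stretch of the path in which the bonds change, and judged by how far the bond changes have come, the transition state is central.

Next, look at the triangle of C2, C3 and H3 right beside that spot. The things to watch are the distance of the hydrogen from each carbon and the gap across the opening ring. The calculation gives that at 49% of the stretch of the path in which the bonds change the electronic energy at B3LYP-D3(BJ)/def2-SVP in the gas phase is 94.7 kcal/mol above the minimum at the reactant end of the path, with C2-H3 at 1.22 Å (bond order 0.58), C3-H3 at 1.40 Å (0.36), C3-C2 at 2.30 Å (0.33).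

Does the path hold any resting place on the way across? According to the calculation, the path runs in one stage.

Now the height. For the climb the calculation gives a 94.7 kcal/mol barrier in electronic energy above the minimum at the reactant end of the path at B3LYP-D3(BJ)/def2-SVP in the gas phase. A second treatment on the same geometries gives a 97.5 kcal/mol barrier in electronic energy above the minimum at the reactant end of the path at ωB97M-V/def2-TZVP//B3LYP-D3(BJ)/def2-SVP in the gas phase.

What remains is the far end of the stretch. There the points of interest are the new methyl group on oxygen, the separation of the two carbons that were once ring neighbours, and the energy of the opened chain. The calculation shows that at 99% of the stretch of the path in which the bonds change the electronic energy at B3LYP-D3(BJ)/def2-SVP in the gas phase is 89.1 kcal/mol above the minimum at the reactant end of the path, with C2-H3 at 1.10 Å (bond order 0.90), C3-H3 at 2.01 Å (0.05), C3-C2 at 2.71 Å (0.04).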